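Across `[CH:2]#[N+:7][CH2-:5].CC[C:9]1=[CH:1]CCCC1>>CC[C@@:9]12CCCC[C@@H:1]1[CH2:5][N:7]=[CH:2]2` the bonds to be made are C2-C9 and C5-C1, and every pair of bonded atoms stays bonded. As drawn, from left to right, this step is a 1,3-dipolar cycloaddition of a nitrile ylide to an alkene. The left-hand molecule, `[CH:2]#[N+:7][CH2-:5]`, is a chain of three heavy atoms: C2 carries one hydrogen and a triple bond to N7, N7 carries the formal positive charge, and C5 is a methylene end with the formal negative charge. The right-hand molecule, `CC[C:9]1=[CH:1]CCCC1`, is a cyclohexene whose double bond runs between C9 and C1. The ethyl group stands on C9, and C1 carries one hydrogen. The one molecule on the product side, `CC[C@@:9]12CCCC[C@@H:1]1[CH2:5][N:7]=[CH:2]2`, is an imine. C9-C1 drops to a single bond. C2 and N7, triple-bonded on the reactant side, are double-bonded on the product side, and N7 and C5 carry no formal charge there. On the product side C9 is a quaternary carbon, and the drawing gives both C9 and C1 a defined configuration. The product holds a five-membered ring with the nitrogen in it, fused to the six-membered ring of the alkene. The class is one in which two molecules become one; energies, geometries and harmonic frequencies alike come from B3LYP-D3(BJ)/def2-SVP, gas phase; a reaction energy here is the product side's energy less the reactant side's, taken between the separate, relaxed molecules of the two sides; 298.15 K, every species an ideal gas at 1 atm. A correction of +20.2 kcal/mol leads from this step's reaction energy of -65.7 kcal/mol in electronic energy to -45.5 kcal/mol in free energy. The entropy term alone comes to +15.3 kcal/mol: the product is one molecule where two moved and turned freely, and that motion is now vibration; the rest of the correction, +4.9 kcal/mol, is zero-point energy and thermal enthalpy. Class aside, over 22,021 computed steps in which two molecules become one, none larger than 28 non-hydrogen atoms, the corrections centre on a median of +18.1 kcal/mol, with four in five between +16.1 kcal/mol and +19.7 kcal/mol; so a step of no known class is estimated by its electronic reaction energy plus 18.1 kcal/mol, with 2.0 kcal/mol as the margin. The margin is too narrow for some kinds of joining, though, whose correction is only about 15 kcal/mol. Narrowed to this class (262 counted steps) the median correction is +19.4 kcal/mol and four in five fall between +18.3 kcal/mol and +20.3 kcal/mol; this step's own correction lies inside that range. To estimate the reaction energy in free energy of a further step of this class, add 19.4 kcal/mol to its electronic reaction energy and allow 1.1 kcal/mol (how far that range reaches from its median); a margin here is on the correction alone, not on the reaction energy's own accuracy. On this step, by the count of molecules alone, -65.7 kcal/mol plus 18.1 kcal/mol gives -47.6 kcal/mol, 2.1 kcal/mol from the computed -45.5 kcal/mol: outside the count's margin of 2.0 kcal/mol. Worked with the class's median, -65.7 kcal/mol plus 19.4 kcal/mol comes to -46.3 kcal/mol, 0.8 kcal/mol from the computed -45.5 kcal/mol, inside the class's margin of 1.1 kcal/mol; on this step the class's rule is the closer of the two.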